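The ring in which the bonds change holds five atoms at the saddle point, and the labels of the reaction name them: `COc1ccc([CH:7]=[N+:9]=[N-:5])cc1.FC(F)[C:3]#[CH:2]>>COc1ccc([C@H:7]2[N:9]=[N:5][CH:2]=[C:3]2C(F)F)cc1`. Going round it, the atoms are C7, N9, N5, C2 and C3.

As drawn, from left to right, this step is a 1,3-dipolar cycloaddition of a diazo compound to an alkyne.

What can be read off the structures? In `COc1ccc([CH:7]=[N+:9]=[N-:5])cc1`, C7 carries one hydrogen and a benzene ring with a methoxy group, and it is double-bonded to N9, which is double-bonded in turn to the terminal N5. N9 bears the positive formal charge and N5 the negative one. In `[CH:2]#[C:3]C(F)F`, C3 carries the difluoromethyl group and is triple-bonded to C2, the carbon with the hydrogen. Two bonds form: C7-C3 and N5-C2. C7-N9 drops to a single bond. C3-C2 is a triple bond in the alkyne and a double bond in `COc1ccc([C@H]2N=NC=C2C(F)F)cc1`.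

Where does the geometry come from? The saddle point and the minima on both sides were optimised at B3LYP-D3(BJ)/def2-SVP in the gas phase. Every other level here is a single point on those geometries. Unless the sentence names something else, read every energy as electronic energy at B3LYP-D3(BJ)/def2-SVP in the gas phase and every barrier as measured from the separated molecules.

That leaves two open questions: what does each other level do to the barrier, and what is the barrier at each level?

Take the shifts in turn, beginning with a change of basis set alone. What does B3LYP-D3(BJ)/def2-TZVP do to the barrier? Going from B3LYP-D3(BJ)/def2-SVP to B3LYP-D3(BJ)/def2-TZVP//B3LYP-D3(BJ)/def2-SVP, in electronic energy in the gas phase, raises the barrier, counted from the separated molecules, by 3.4 kcal/mol.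

The remaining two levels share a name for their functional and differ from each other in basis set. What does M06-2X/6-311+G(d,p) do? Going from B3LYP-D3(BJ)/def2-SVP to M06-2X/6-311+G(d,p)//B3LYP-D3(BJ)/def2-SVP, in electronic energy in the gas phase, raises the barrier, counted from the separated molecules, by 2.9 kcal/mol.

And what does M06-2X/def2-TZVP do? Going from B3LYP-D3(BJ)/def2-SVP to M06-2X/def2-TZVP//B3LYP-D3(BJ)/def2-SVP, in electronic energy in the gas phase, raises the barrier, counted from the separated molecules, by 5.6 kcal/mol.

With the shifts settled, what are the barriers themselves? Keeping the structures of the saddle point and of the minima on both sides as B3LYP-D3(BJ)/def2-SVP gave them, the barrier in electronic energy above the separated molecules in the gas phase is 6.2 kcal/mol at B3LYP-D3(BJ)/def2-SVP, 9.6 kcal/mol at B3LYP-D3(BJ)/def2-TZVP, 9.1 kcal/mol at M06-2X/6-311+G(d,p) and 11.8 kcal/mol at M06-2X/def2-TZVP.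

What remains is the energy between the two sides of the reaction, taken in the same order of levels. The calculation has a reaction energy of -55.0 kcal/mol between the separate, relaxed molecules of the two sides, in electronic energy at B3LYP-D3(BJ)/def2-SVP in the gas phase. Next comes a reaction energy of -48.9 kcal/mol between the separate, relaxed molecules of the two sides, in electronic energy at B3LYP-D3(BJ)/def2-TZVP//B3LYP-D3(BJ)/def2-SVP in the gas phase. Then comes a reaction energy of -55.6 kcal/mol between the separate, relaxed molecules of the two sides, in electronic energy at M06-2X/6-311+G(d,p)//B3LYP-D3(BJ)/def2-SVP in the gas phase. The series closes with a reaction energy of -52.5 kcal/mol between the separate, relaxed molecules of the two sides, in electronic energy at M06-2X/def2-TZVP//B3LYP-D3(BJ)/def2-SVP in the gas phase.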